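What sits on and next to the reacting atoms of `[H]/[N:8]=[CH:6]\[C:5](=O)[C:4](C)(C)[CH3:7]`? The carbonyl carbon C5 carries the oxygen and stands between two carbon neighbours, C4 and C6. C4 is a quaternary carbon: besides C5 it bears two methyl groups that keep all their bonds, and a third methyl carbon, C7, which holds H7 among its three hydrogens. C6 bears one hydrogen and a double bond to N8, and N8 bears one hydrogen of its own. The molecule is thus a ketone with a tert-butyl group on one side of the carbonyl carbon and an imine carbon on the other.

What reaction is drawn from this molecule? It is `[H]/[N:8]=[CH:6]\[C:5](=O)[C:4](C)(C)[CH3:7]>>C[C:4](C)=[CH2:7].O=[C:5]=[CH:6][NH2:8]`. Its class: steps of two public data sets, computed anew, in which bonds between the same elements form, break and change their order in the same pattern.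

Which bonds are lost? Two bonds break: C7-H7, a carbon-hydrogen bond of the methyl group, and C4-C5, the bond that joins the tert-butyl group to the carbonyl carbon.

Which bonds are new? One bond forms, N8-H7. C4-C7 rises to a double bond, C5-C6 rises to a double bond, and C6-N8 drops to a single bond.

What does each reacting atom bear in the products? The single molecule has become two. In `[CH2:7]=[C:4](C)C`, C4 keeps its two methyl groups and C7 is a methylene end. In the ketene `[NH2:8][CH:6]=[C:5]=O`, C5 bears only the oxygen and C6, C6 keeps its hydrogen, and N8 is an amino nitrogen with two hydrogens.

What ring belongs to this step? At the saddle point the reacting atoms form a ring of six atoms: H7, C7, C4, C5, C6 and N8.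

Barriers from the minimum at the reactant end of the path, in electronic energy, in the gas phase, on geometries optimised at B3LYP-D3(BJ)/def2-SVP. Between M06-2X/def2-TZVP and ωB97M-V/def2-TZVP this step's barrier moves by +2.2 kcal/mol: from 63.0 kcal/mol to 65.2 kcal/mol. That move has a median of +1.7 kcal/mol in its class (41 steps computed alike) and runs from +0.6 kcal/mol to +2.3 kcal/mol in eight of ten: this step lies inside that span. What to allow for on a next step of this class computed alike: 1.1 kcal/mol around the barrier at M06-2X/def2-TZVP with the class's median added, as in eight of ten or more of these steps. On this step itself 63.0 kcal/mol with the median added gives 64.7 kcal/mol, 0.5 kcal/mol from the 65.2 kcal/mol at ωB97M-V/def2-TZVP: within that allowance; with nothing added the two barriers lie 2.2 kcal/mol apart; this step is one of the 41 steps counted.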